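`Cl[C:2]([CH:4]=[CH2:8])=[CH2:1].COC(=O)[C:3](CO)=[CH2:7]`

Six atoms, C1, C2, C4, C8, C7 and C3, make up the ring in which the bonds change in `Cl[C:2]([CH:4]=[CH2:8])=[CH2:1].COC(=O)[C:3](CO)=[CH2:7]>>COC(=O)[C@:3]1(CO)[CH2:1][C:2](Cl)=[CH:4][CH2:8][CH2:7]1`. One molecule is an open-chain diene with the carbon chain C1, C2, C4, C8: a chlorine atom sits on the inner carbon C2, C4 bears one hydrogen, and C1 and C8 are methylene ends. The other molecule is the dienophile, with its double bond between C7 and C3: C7 is a methylene end, and C3 carries a methoxycarbonyl group and a hydroxymethyl group. Two bonds form: C8-C7 forms between the methylene end beside C4 and the methylene end of the dienophile, and C1-C3 forms between the methylene end beside the chlorine-bearing carbon and the substituted carbon of the dienophile. C2-C1 drops to a single bond, C8-C4 drops to a single bond, C7-C3 drops to a single bond, and C4-C2 rises to a double bond. The product has a new ring of six carbons, in which C3 is now bonded to four carbons and the chlorine stands on a ring double bond. The transition state is endo, with the ester's carbonyl group s-cis to the C7-C3 double bond.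

32 reactions that we have computed ourselves make up a card (the numbers of one class's reactions, counted together) of this reaction's class: each is, as drawn, a Diels-Alder reaction; all of them pair itaconic anhydride with a 1-substituted or 2-substituted open-chain diene, or a monosubstituted or 1,1-disubstituted alkene with a 2-substituted one; of each the card counts the path that puts the dienophile's carbonyl group on its double bond endo (under the diene, towards its two inner carbons) and places the carbon that bears it 1,3 to the diene's substituted carbon on the new ring. A barrier counts from the separated molecules; all energies are electronic, at ωB97M-V/def2-TZVP//B3LYP-D3(BJ)/def2-SVP in the gas phase. The card's median barrier is 17.0 kcal/mol, and eight of ten of its barriers lie between 14.7 kcal/mol and 19.2 kcal/mol. The card's test on itself: each member is left out in turn and given the median of the others; the mean absolute error is 1.8 kcal/mol, and 59% of the estimates lie within two kcal/mol. The estimate for this reaction is 16.7 kcal/mol: the median of the members beside it. This reaction's barrier from the calculation itself is 18.1 kcal/mol. Among the card's barriers this one lies inside the span that holds eight of ten. Estimate and calculation lie 1.4 kcal/mol apart, the estimate too low; on the mean the card errs by 1.8 kcal/mol, so this miss is the smaller. For the two forming bonds the card keeps two counts: one of the shorter and one of the longer in each reaction; at the saddle point, eight of ten of the card's reactions show the shorter forming bond (C8-C7 here) at 2.03 Å to 2.13 Å; estimate 2.09 Å, calculation 2.09 Å; eight of ten of the card's reactions show the longer forming bond (C1-C3 here) at 2.41 Å to 2.57 Å; estimate 2.48 Å, calculation 2.49 Å.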